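Student: Which bonds have to be made and broken when this sulfine meets this aldehyde, and at which atoms?

Tutor: Let us take the bonds by their labels, reading them from the reaction as drawn: `CC(C)/[CH:9]=[S+:3]/[O-:2].C[C:6](C)=[CH:7]C=O>>CC(C)[C@@H:9]1[S:3][O:2][C:6](C)(C)[C@@H:7]1C=O`. As drawn, from left to right, this step is a 1,3-dipolar cycloaddition of a sulfine (a thiocarbonyl oxide) to an alkene. This sulfine has two forms, and this step starts from the one with the larger group on carbon across from the oxygen; its barrier and reaction energy count from that form alone. Two bonds form, C9-C7 and O2-C6. C9-S3 drops to a single bond, and C7-C6 drops to a single bond. Now look at what sits at each of those atoms. In the sulfine, C9 bears one hydrogen and an isopropyl group and is joined by its double bond to S3. S3 carries the positive formal charge and is joined to O2, which carries the negative one. In the aldehyde, C6 bears two methyl groups, and C7, at the other end of the double bond, bears one hydrogen and the formyl group. In the product, the chain C9, S3, O2, C6, C7 closes into a ring of five atoms, with no formal charge on S3 or O2. C9 and C7 are stereocentres in the product as drawn. The level is B3LYP-D3(BJ)/def2-SVP throughout, and the kind of energy is electronic; barriers are heights above the separated molecules; the structures are the gas-phase ones throughout, and a solvent model is laid on them in single-point calculations. The barrier of this step is 3.0 kcal/mol in the gas phase, 5.7 kcal/mol in a conductor-like polarizable continuum model of acetonitrile, and the shift is +2.7 kcal/mol. Across the 492 steps counted in this class, the shifts centre on a median of +2.5 kcal/mol, with eight of ten inside +1.2 kcal/mol to +3.6 kcal/mol; this step, itself counted, lies within that span. Should a further step of the class come up, the barrier in the conductor-like model of acetonitrile is estimated as the one in the gas phase plus 2.5 kcal/mol, plus or minus 1.3 kcal/mol, the span's greatest distance from the median; the margin is as wide as the shift scatters in the class and says nothing of a model's accuracy; the margin of this class is larger than half of its median shift (1.3 kcal/mol against 2.5 kcal/mol): in eight of ten counted steps the barrier shifts the same way, by +1.2 kcal/mol at one end and +3.6 kcal/mol at the other. This step's barrier by the rule is 3.0 kcal/mol plus 2.5 kcal/mol, which is 5.5 kcal/mol, and the calculation in the conductor-like model of acetonitrile has 5.7 kcal/mol; the gap, 0.2 kcal/mol, lies inside the margin; with nothing added the gap would be 2.7 kcal/mol. A basis as small as def2-SVP describes oxidised sulfur poorly. This step's gas-phase barrier is better taken from ωB97M-V/def2-TZVP, which on the same geometries gives 13.3 kcal/mol.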